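Which bonds have to be made and broken, atom by atom, in this step: `C/[N:9]=[N+:4](\C)[N-:7]C(=O)C(F)(F)F.C/[CH:2]=[CH:8]/CC#N>>C[N:9]1[N:4](C)[N:7](C(=O)C(F)(F)F)[C@H:8](CC#N)[C@H:2]1C`?

The step drawn here, read from left to right, is a 1,3-dipolar cycloaddition of an azimine to an alkene.

N9-C2 and N7-C8 are the two bonds that have to be made, and the drawing shows no bond that breaks outright. Take the azimine, a chain of three nitrogens: N9, N4 and N7. N9 carries a methyl group and is double-bonded to N4. N4 carries a second methyl group and the formal positive charge. N7 carries the formal negative charge and a trifluoroacetyl group, bonded through its carbonyl carbon. The other partner is an alkene, with C2 and C8 joined by the double bond. C2 carries a methyl group and C8 a cyanomethyl group, and these two groups stand trans as drawn. N9-C2 joins the methylated end of the nitrogen chain to the methyl-bearing alkene carbon, and N7-C8 joins the acylated end to the carbon with the cyanomethyl group. C2-C8 drops to a single bond, and N9-N4 drops to a single bond. The product is drawn with no formal charges. It is a five-membered ring of three nitrogens and two carbons, with C2 and C8 as stereocentres, each carrying one hydrogen. At the saddle point the reacting atoms form a ring of five atoms, and the shape is exo, the reference group being the methyl group on C2.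

The level is B3LYP-D3(BJ)/def2-SVP throughout, and the kind of energy is electronic; the structures are the gas-phase ones throughout, and a solvent model is laid on them in single-point calculations; barriers are heights above the separated molecules. For this step a barrier of 8.7 kcal/mol in a conductor-like polarizable continuum model of acetonitrile stands beside one of 7.9 kcal/mol in the SMD (solvation model based on density) continuum model of acetonitrile, and the shift is -0.8 kcal/mol. Among the steps counted for the class, 224 in all, the median of the shifts is -0.7 kcal/mol, and -1.2 kcal/mol to -0.3 kcal/mol is the span of eight in ten; this step, itself counted, lies within that span. Should a further step of the class come up, take 0.7 kcal/mol off the value in the conductor-like model of acetonitrile, and the result estimates that step's barrier in the SMD model of acetonitrile, plus or minus 0.5 kcal/mol (so far does the span reach from its median); the margin takes up the spread of the shift: how near a continuum model comes to a real solvent is another matter; with 0.5 kcal/mol of margin on 0.7 kcal/mol, eight cases of ten share the sign of the shift, while its size runs from -1.2 kcal/mol to -0.3 kcal/mol. For the step at hand, 8.7 kcal/mol less 0.7 kcal/mol gives 8.0 kcal/mol, beside 7.9 kcal/mol computed in the SMD model of acetonitrile, so that 0.1 kcal/mol lies between the two, inside the margin; with nothing taken off the gap would be 0.8 kcal/mol. On the same geometries the more reliable ωB97M-V/def2-TZVP puts this step's gas-phase barrier 8.1 kcal/mol higher than B3LYP-D3(BJ)/def2-SVP does.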